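Notes to self on this one. The forecaster could see the structures, the bonds that change, the level and the medium, and it could see no number from the calculation.

The step as drawn: `CC(C)(C)/[CH:3]=[O+:9]/[BH-:1](C)C>>CC(C)(C)[CH2:3][O:9][B:1](C)C`.

The step drawn here, read from left to right, is a hydride shift from boron to carbon in the Lewis adduct of a borane and a carbonyl compound.

Read the left side carefully. O9 sits between C3 and B1, with a double bond to C3 and a single bond to B1. That gives O9 a formal plus charge and B1 a formal minus charge. C3 carries one hydrogen and the tert-butyl group. B1 carries two methyl groups and H1. On the right side the former H1 is on C3, so C3 has two hydrogens, and both O9 and B1 are neutral. The drawing therefore asks for three things: H1-C3 forms, B1-H1 breaks, and C3-O9 drops to a single bond.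

Now the forecast, from those structures alone. The forecaster reasoned that C3 would be strongly electrophilic and that H1 would be weakly held on boron. Both features should make the shift easy. The forecaster expected the main cost to lie in the tight arc that H1 must travel and in the loss of the carbon-oxygen pi bond. The forecaster reasoned that the charges would already favour the shift. The barrier should then come mostly from the tight arc and owe little to any reorganization of charge. The forecaster reasoned that a large driving force toward the neutral product would make the transition state early. It expected B1-H1 to be only slightly stretched at that point and H1-C3 to be still long.

Now the calculation, beginning with the geometry. On the boron side the optimised structures have B1-H1 at 1.23 Å at the reactant end of the path and then B1-H1 at 1.26 Å at the transition state.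

The forecast of 1.35 Å for B1-H1 is 0.09 Å longer than the calculated value and counts as a hit.

On the carbon side the saddle point has H1-C3 at 1.95 Å.

The forecast of 1.50 Å for H1-C3 is 0.45 Å shorter than the calculated value.

The finished bond has H1-C3 at 1.11 Å at the product end of the path.

Next question: how high is the climb? What follows is electronic energy at ωB97M-V/def2-TZVP on geometries from B3LYP-D3(BJ)/def2-SVP in the gas phase wherever nothing else is named, with each barrier counted from the reactant at its lowest located minimum. For this shift the calculation gives a barrier in electronic energy above the reactant at its lowest located minimum at ωB97M-V/def2-TZVP//B3LYP-D3(BJ)/def2-SVP in the gas phase that comes to 11.9 kcal/mol.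

The blind forecast of 10.0 kcal/mol for the barrier in electronic energy above the reactant at its lowest located minimum at ωB97M-V/def2-TZVP//B3LYP-D3(BJ)/def2-SVP in the gas phase lies 1.9 kcal/mol under the calculated value and counts as a hit.

The step as a whole comes with a -44.5 kcal/mol reaction energy in electronic energy between the separate, relaxed molecules of the two sides at ωB97M-V/def2-TZVP//B3LYP-D3(BJ)/def2-SVP in the gas phase. The path has a single stage.

Last comes the look of the saddle point. The bond orders are of Wiberg's kind, in the IAO basis and the charges are IAO charges, at B3LYP-D3(BJ)/def2-SVP. Around the oxygen the calculation has a C3-O9 bond order of 1.50 at the transition state and a B1-O9 bond order of 0.46. The two bonds of the shift itself show an H1-C3 bond order of 0.10 and a B1-H1 bond order of 0.80.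

Charges next, atom by atom. H1 carries a charge of -0.07 e on H1 at the reactant end of the path and then a charge of -0.03 e on H1 at the transition state. B1 carries a charge of 0.09 e on B1 at the reactant end of the path and then a charge of 0.15 e on B1 at the transition state. C3 carries a charge of 0.29 e on C3 at the reactant end of the path and then a charge of 0.31 e on C3 at the transition state.

How far have the bonds come at the saddle point? H1-C3 has covered 10% of the way to its product bond order, and B1-H1 has covered 16% of the way to its product bond order. On average the two forming and breaking bonds stand at 13% of their change in bond order, with a synchronicity of 0.78 at the transition state.

The blind forecast that the transition state would be early holds: this is an early transition state.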